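In `C[C:1](C)(/[N:7]=[C:5](/N)[N:3]=[CH2:2])[CH3:6]>>C[C:1](C)=[N:7][C:5](=[NH2+])[N:3]([CH2-:2])[CH3:6]`, C6-N3 forms and C1-C6 breaks. The methyl carbon C6 leaves C1 and ends up on N3. In the same step, C2-N3 drops to a single bond, C1-N7 rises to a double bond, C5-N7 drops to a single bond and the bond from C5 to the amino nitrogen rises to a double bond. As drawn, the product carries a positive formal charge on the nitrogen with two hydrogens and a negative formal charge on the methylene carbon C2.

The saddle point and the minima on both sides of it were optimised at B3LYP-D3(BJ)/def2-SVP, and every other level is a single point on those geometries. How high is the barrier to this shift of C6, what is the energy of the step as a whole, and how far do these numbers differ from level to level?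

The first level to ask is the one that supplied the structures. The level is B3LYP-D3(BJ)/def2-SVP in the gas phase and the energies are given in electronic energy, unless something else is named; a barrier is counted from the minimum at the reactant end of the path. How high does the saddle point stand? The calculation finds a barrier in electronic energy above the minimum at the reactant end of the path at B3LYP-D3(BJ)/def2-SVP in the gas phase that comes to 71.6 kcal/mol. The end of the path comes with a reaction energy in electronic energy between the minima at the two ends of the path at B3LYP-D3(BJ)/def2-SVP in the gas phase that comes to 33.3 kcal/mol.

What changes once the dispersion term is removed and the basis set is kept? This single point yields a barrier in electronic energy above the minimum at the reactant end of the path at B3LYP/def2-SVP//B3LYP-D3(BJ)/def2-SVP in the gas phase that comes to 72.8 kcal/mol. For the whole step it has a reaction energy in electronic energy between the minima at the two ends of the path at B3LYP/def2-SVP//B3LYP-D3(BJ)/def2-SVP in the gas phase that comes to 33.2 kcal/mol. At B3LYP-D3(BJ)/def2-SVP, in electronic energy, the D3(BJ) dispersion term lowers the barrier, counted from the minimum at the reactant end of the path, by 1.2 kcal/mol.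

Two further levels change functional and basis set at once. What does the first of them give for the saddle point? Its single points yield a barrier in electronic energy above the minimum at the reactant end of the path at M06-2X/def2-TZVP//B3LYP-D3(BJ)/def2-SVP in the gas phase that comes to 81.9 kcal/mol. The end of the path comes with a reaction energy in electronic energy between the minima at the two ends of the path at M06-2X/def2-TZVP//B3LYP-D3(BJ)/def2-SVP in the gas phase that comes to 38.2 kcal/mol. Going from B3LYP-D3(BJ)/def2-SVP to M06-2X/def2-TZVP//B3LYP-D3(BJ)/def2-SVP, in electronic energy in the gas phase, raises the barrier, counted from the minimum at the reactant end of the path, by 10.3 kcal/mol.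

What remains is the second of these two levels. Its single points yield a barrier in electronic energy above the minimum at the reactant end of the path at ωB97M-V/def2-TZVP//B3LYP-D3(BJ)/def2-SVP in the gas phase that comes to 84.4 kcal/mol. For the whole step they have a reaction energy in electronic energy between the minima at the two ends of the path at ωB97M-V/def2-TZVP//B3LYP-D3(BJ)/def2-SVP in the gas phase that comes to 42.2 kcal/mol. Going from B3LYP-D3(BJ)/def2-SVP to ωB97M-V/def2-TZVP//B3LYP-D3(BJ)/def2-SVP, in electronic energy in the gas phase, raises the barrier, counted from the minimum at the reactant end of the path, by 12.8 kcal/mol.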